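Groups first, read from the drawn reaction: `O=C(NC(C)(C)C)CN(C(c1c(O)ccc([c:1]1)OC[CH:7]=[CH2:5])=O)CCNc1c2c(cc(cc2)Cl)ncc1>>C(NC(C)(C)C)(=O)CN(C(=O)c1[c:1]2c(ccc1O)OC[C@H:7]2[CH2:5])CCNc1ccnc2cc(ccc12)Cl`. C1 is the aryl radical carbon, and two ring carbons flank it. One of them carries the amide carbonyl, and the other carries the ether oxygen of the allyl chain. The hydroxyl group stands on the ring carbon next to the amide-bearing one, so it is not a neighbour of C1. Along the chain, the ether oxygen is bonded to a methylene, that methylene to C7, and C7 to C5, the terminal methylene of the double bond. In kind, the step is an attack of an aryl radical on an allyl group that makes a five-membered ring.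

Bond bookkeeping, straight from the drawings: C7-C1 forms and no bond breaks. C5-C7 falls to a single bond. In the product, C5 is the radical carbon, a methylene attached to C7, and the new ring holds the ether oxygen.

Open questions for later me: how close do C7 and C1 come at the transition state? What has happened to the double bond in that structure? How high does the barrier lie, and where does the step finish?

For the new bond, the computation finds C7-C1 at 2.27 Å at the transition state, set beside C7-C1 at 1.53 Å at the end of the path. The alkene bond gives three pictures: C5-C7 at 1.32 Å at the start of the path, C5-C7 at 1.35 Å at the transition state and C5-C7 at 1.49 Å at the path's end.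

Now the energies: the zero is the minimum at the start of the path, in gas-phase free energy (298 K, 1 atm, low modes after Grimme). Energies and coordinates come from OrbMol v2 (a neural network potential). The ring closure has a 6.7 kcal/mol barrier. For the overall balance of the step, the calculation returns a -25.0 kcal/mol reaction energy, from one end of the path to the other. One starting conformer stands behind the barrier. The potential stands in for ωB97M-V with def2-TZVPD.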